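`N#CC[N:6]=[N+:1]=[N-:5].Fc1cc(F)cc([C:7]#[CH:2])c1>>N#CC[n:6]1[n:1][n:5][c:7](-c2cc(F)cc(F)c2)[cH:2]1`

`C[Si](C)(C)[N:6]=[N+:1]=[N-:5].Fc1cc(F)cc([C:7]#[CH:2])c1>>C[Si](C)(C)[n:6]1[n:1][n:5][c:7](-c2cc(F)cc(F)c2)[cH:2]1`

The two reactions drawn here belong to one class: read from left to right, each is a 1,3-dipolar cycloaddition of an azide to an alkyne.

One group is swapped and nothing else: the cyanomethyl member carries a cyanomethyl group on N6 of the azide, the trimethylsilyl member a trimethylsilyl group in that same spot. Cyanomethyl here means a methylene carbon bonded to N6 and to a cyano group; trimethylsilyl means a silicon bonded to N6 and to three methyl groups. The rest of each azide is the same chain: N6 bonded to the central N1, N1 bonded to the terminal N5, with a formal positive charge on N1 and a formal negative charge on N5. The partner is identical in both members: a terminal alkyne, with C2 bearing its hydrogen and C7 bonded to a phenyl ring that has fluorines on both positions meta to C7.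

Two bonds form, the same two in both members: N6-C2 and N5-C7. Nothing is drawn as breaking; C2-C7 is a triple bond in the alkyne and a ring bond in the product. The changed group sits directly on N6, an atom that takes on a new bond. Each product is a five-membered ring of three nitrogens and two carbons, running N6, N1, N5, C7, C2. N6 keeps the varied group, C7 carries the difluorophenyl ring, and C2 keeps its hydrogen.

The energies at both levels rest on the geometries optimised at B3LYP-D3(BJ)/def2-SVP; a barrier means, for both members, the height above the separated molecules; the numbers compared are electronic energies in the gas phase; a gap is called only where it is larger than 1.0 kcal/mol.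

At B3LYP-D3(BJ)/def2-SVP the barrier is 14.3 kcal/mol for the cyanomethyl member and 16.6 kcal/mol for the trimethylsilyl member: the two lie 2.3 kcal/mol apart, and the cyanomethyl member has the lower barrier.

At B3LYP-D3(BJ)/def2-TZVP one finds a barrier of 17.9 kcal/mol for the cyanomethyl member and of 20.4 kcal/mol for the trimethylsilyl member, a gap of 2.5 kcal/mol with the cyanomethyl member as the lower.

Set against B3LYP-D3(BJ)/def2-SVP, B3LYP-D3(BJ)/def2-TZVP moves the cyanomethyl member's barrier by +3.6 kcal/mol and the trimethylsilyl member's by +3.8 kcal/mol; with its sign, as the trimethylsilyl member's barrier less the cyanomethyl member's, the gap reads +2.3 kcal/mol and then +2.5 kcal/mol: a move of 0.2 kcal/mol.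

With 697 pairs of 504 reactions of this class counted, a single barrier moves by a median of 3.9 kcal/mol, the gap of a pair by a median of 0.3 kcal/mol, signs left aside; eight of ten gaps stay within 0.7 kcal/mol; where the gap is called at B3LYP-D3(BJ)/def2-SVP, in 370 pairs, the order holds at B3LYP-D3(BJ)/def2-TZVP in 296, turns in 1 and is too close to call in 73; this pair is among those counted.

Should a further pair of this class come up, what the gap is at B3LYP-D3(BJ)/def2-SVP serves as the estimate at B3LYP-D3(BJ)/def2-TZVP, and eight of ten stay within 0.7 kcal/mol of that; against a gap's 0.3 kcal/mol, a barrier's own median move is 3.9 kcal/mol: twice as much or more; how true either level is lies outside these numbers.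

With 0.2 kcal/mol, the move of this pair's gap lies within the allowance of 0.7 kcal/mol; the cyanomethyl member has the lower barrier at B3LYP-D3(BJ)/def2-SVP and at B3LYP-D3(BJ)/def2-TZVP alike: the order holds.

How often such an estimate holds was counted on some computed cases of the class; for further cases it may hold less often.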